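`CC(=O)/[CH:7]=[N+:1](/C)[O-:3].N#CC[CH:9]=[CH2:8]>>CC(=O)[C@@H:7]1[N:1](C)[O:3][C@H:9](CC#N)[CH2:8]1`

`CC(=O)/[CH:7]=[N+:1](/C)[O-:3].FC(F)(F)C(F)(F)[CH:9]=[CH2:8]>>CC(=O)[C@H:7]1[N:1](C)[O:3][C@@H:9](C(F)(F)C(F)(F)F)[CH2:8]1`

Read from left to right, both reactions drawn here are of one class: each is a 1,3-dipolar cycloaddition of a nitrone to an alkene.

One group separates the two structures: the substituent on C9 of the alkene, which is cyanomethyl in the cyanomethyl member and pentafluoroethyl in the pentafluoroethyl member. The nitrone is the same molecule in both. Its reacting chain runs from C7 through N1 to O3: C7 carries a hydrogen and an acetyl group and is double-bonded to N1, N1 carries a methyl group and the formal positive charge, and O3 carries the formal negative charge. The alkene has a terminal methylene end, C8, double-bonded to C9, which also carries one hydrogen. In the cyanomethyl member the group on the alkene is a methylene carbon bearing a cyano group; in the pentafluoroethyl member it is a difluorinated carbon bearing a trifluoromethyl group. In both members two bonds form: C7-C8 and O3-C9. No bond breaks as drawn. C7-N1 drops to a single bond, and C8-C9 drops to a single bond. The varied group therefore stands directly on an atom that gains a bond, the carbon end of O3-C9. Each product is a neutral five-membered ring of C7, N1, O3, C9 and C8, with N1 and O3 still bonded to each other, the acetyl group on C7 and the methyl group on N1.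

The two barriers have one kind of zero: the separated molecules; each structure is optimised at B3LYP-D3(BJ)/def2-SVP, and the harmonic frequencies are computed on it at the same level; the barriers are told at B3LYP-D3(BJ)/def2-SVP, in the gas phase, all of them; no lower barrier is named where the two lie within 1.0 kcal/mol; to get the zero-point-corrected energy, the harmonic vibrations' zero-point energy is added to the electronic energy.

In electronic energy the calculation gives 8.1 kcal/mol for the cyanomethyl member and 6.3 kcal/mol for the pentafluoroethyl member: the two lie 1.8 kcal/mol apart, and the pentafluoroethyl member has the lower barrier.

For the cyanomethyl member the barrier in the zero-point-corrected energy is 9.3 kcal/mol, for the pentafluoroethyl member it is 7.6 kcal/mol: the pentafluoroethyl member has the lower one, by 1.7 kcal/mol.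

With the change of the kind of energy the cyanomethyl member's barrier moves by +1.2 kcal/mol and the pentafluoroethyl member's by +1.3 kcal/mol; the gap, the pentafluoroethyl member's barrier less the cyanomethyl member's, goes from -1.8 kcal/mol to -1.7 kcal/mol: a move of 0.1 kcal/mol.

Across 161 counted pairs of 208 reactions in this class, a barrier's move has a median size of 1.6 kcal/mol, a gap's move one of 0.2 kcal/mol, and eight of ten gaps move by no more than 0.4 kcal/mol; 97 of the pairs have a gap that is called in electronic energy: in the zero-point-corrected energy the order is kept in 88 of these, turned round in none and too close to call in 9; this pair is one of those counted.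

Turning to a further pair of the class, the estimate of the gap in the zero-point-corrected energy is the gap in electronic energy, to within 0.4 kcal/mol in eight cases of ten; against a gap's 0.2 kcal/mol, a barrier's own median move is 1.6 kcal/mol: twice as much or more; how true the harmonic treatment is lies outside these numbers.

Here the gap moves by 0.1 kcal/mol and so lies within the 0.4 kcal/mol that eight of ten keep; the order of the two holds, with the pentafluoroethyl member the lower in electronic energy as in the zero-point-corrected energy.

How often such an estimate holds was counted on some computed cases of the class; for further cases it may hold less often.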